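Student: How high is the barrier when the formyl group in `[H]/N=C(/OC=O)C(C)=O` moves from oxygen to nitrogen, and what does the transition state look like?

Tutor: Let us begin where a forecaster began who saw only the drawn structures. The forecaster pictured the step as a transfer within one molecule, with the formyl carbon expected to leave the oxygen and settle on the nitrogen in a single passage. Here is the reaction with its labels: `[H]/[N:5]=[C:1](\C(C)=O)[O:3][CH:4]=O>>CC(=O)[C:1]([NH:5][CH:4]=O)=[O:3]`. The drawing tells us what has to happen. N5-C4 forms. C4-O3 breaks. The atoms N5, C1, O3 and C4 make up a ring of four atoms at the transition state, and the product is `CC(=O)C(=O)NC=O`.

On the barrier, the forecaster reasoned that the lone pair on nitrogen would attack the formyl carbon while the bond to oxygen stretches. The forecaster thought that the acetyl group would make the nitrogen a poorer nucleophile and the oxygen a better leaving group, and it reasoned that these two effects would partly cancel. It thought that the formyl group, small and electrophilic, would help the approach. The main cost was expected to lie in the four-membered arrangement, where the lone pair would have to reach the carbon from an unfavourable angle. The forecaster concluded that a migration of this kind, with no outside help, should ask for a high climb.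

On the look of the transition state, the forecaster argued that the product should be the more stable partner, which would speak for an early saddle point. The forecaster reasoned that the small ring would nevertheless force making and breaking to run roughly evenly, so it guessed a central position. Both partial bonds were expected to be stretched beyond their normal values. The forecaster assumed that the new bond to nitrogen would be the shorter of the two, since it judged nitrogen the stronger nucleophile with a strong bond to carbon in the end.

Now to the calculation, geometry before energy. The saddle point has a single imaginary frequency of 459i cm-1, and the calculation gives lengths of 1.88 Å for N5-C4 and 1.79 Å for C4-O3 at the transition state. The guess that the new bond to nitrogen would be the shorter of the two does not hold. For reference, the optimised minima show C4-O3 measuring 1.38 Å at the reactant end of the path and N5-C4 measuring 1.39 Å at the product end of the path. To see how the bonding is shared out we need one convention: the bond orders are of Wiberg's kind, in the IAO basis and the charges are IAO charges, at B3LYP-D3(BJ)/def2-SVP. The calculation gives an N5-C4 bond order of 0.45 at the transition state and a C4-O3 bond order of 0.46. The two bonds inside the imidate unit respond as well, with a C1-O3 bond order of 1.31 and an N5-C1 bond order of 1.59. As a summary of the two bonds at C4, the two forming and breaking bonds have made 47% of their change in bond order on average. As for the course of the path, along the path the bonds change in one stage.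

The energies need a convention too: unless something else is named, an energy here is an electronic energy at ωB97M-V/def2-TZVP on geometries from B3LYP-D3(BJ)/def2-SVP in the gas phase, and a barrier is counted from the minimum at the reactant end of the path. The calculation gives a barrier of 25.4 kcal/mol in electronic energy above the minimum at the reactant end of the path at ωB97M-V/def2-TZVP//B3LYP-D3(BJ)/def2-SVP in the gas phase. Across the methods, the same saddle point gives a barrier in electronic energy above the minimum at the reactant end of the path in the gas phase of 25.2 kcal/mol at B3LYP-D3(BJ)/def2-SVP, 27.9 kcal/mol at M06-2X/def2-TZVP and 25.4 kcal/mol at ωB97M-V/def2-TZVP. From one end to the other the calculation gives a reaction energy of -19.2 kcal/mol in electronic energy between the minima at the two ends of the path at ωB97M-V/def2-TZVP//B3LYP-D3(BJ)/def2-SVP in the gas phase.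

That leaves the verdicts, one guess at a time. On the climb: the blind forecast of 32.0 kcal/mol for the barrier in electronic energy above the minimum at the reactant end of the path at ωB97M-V/def2-TZVP//B3LYP-D3(BJ)/def2-SVP in the gas phase came out 6.6 kcal/mol too high. On where the saddle point lies: the blind forecast that the transition state would be central holds: this is a central transition state. On the new bond: the blind forecast of 1.80 Å for N5-C4 at the transition state came out 0.08 Å too short, which counts as a hit. On the bond that is given up: the forecast of 1.90 Å for C4-O3 came out 0.11 Å too long, which counts as a hit.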